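`CC(C)C[C:5]#[CH:2].C[B:3](Cl)[Cl:7]>>CC(C)C/[C:5](=[CH:2]/[Cl:7])[B:3](C)Cl`

`Cl[C:5]#[CH:2].C[B:3](Cl)[Cl:7]>>C[B:3](Cl)/[C:5](Cl)=[CH:2]\[Cl:7]`

As drawn, from left to right, either reaction is a haloboration of an alkyne, boron and the halogen adding to one side over four centres.

The single change between the two structures is the group on C5: the isobutyl member carries an isobutyl group there, bound through its methylene carbon, and the chloro member carries a chlorine atom. Each alkyne is terminal, with a hydrogen atom on C2 and a triple bond between C2 and C5. The partner is the same molecule in both reactions, methylboron dichloride, in which B3 carries a methyl group and two chlorine atoms, one of them labelled Cl7. In both reactions the C5-B3 bond forms, the C2-Cl7 bond forms and the B3-Cl7 bond breaks, while the C5-C2 triple bond becomes a double bond. The varied group sits directly on a reacting atom, C5, which gains the bond to boron; the group itself takes part in no bond change as drawn. C2 keeps its hydrogen atom, and B3 keeps its methyl group and its other chlorine atom. Each product is an alkenylborane with a chloro(methyl)boryl group on C5 and Cl7 on C2, B3 and Cl7 standing on the same side of the C5-C2 double bond.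

The geometries come from B3LYP-D3(BJ)/def2-SVP for both levels; either member's barrier starts from the separated molecules; no lower barrier is named where the two lie within 1.0 kcal/mol; all barriers here are electronic energies in the gas phase. The isobutyl member comes to a barrier of 23.2 kcal/mol at B3LYP/def2-SVP, the chloro member to one of 25.8 kcal/mol: the isobutyl member has the lower barrier, by 2.6 kcal/mol. The barriers at B3LYP-D3(BJ)/def2-SVP are 15.4 kcal/mol for the isobutyl member and 18.8 kcal/mol for the chloro member; between the two lies a gap of 3.4 kcal/mol, the isobutyl member being the lower. With the change of level the isobutyl member's barrier moves by -7.8 kcal/mol and the chloro member's by -7.0 kcal/mol; with its sign, as the chloro member's barrier less the isobutyl member's, the gap reads +2.6 kcal/mol and then +3.4 kcal/mol: a move of 0.8 kcal/mol. Among 35 counted pairs that 39 reactions of the class form, a single barrier moves by a median of 7.3 kcal/mol, the gap of a pair by a median of 0.7 kcal/mol, signs left aside; eight of ten gaps stay within 1.3 kcal/mol; the order that is called at B3LYP/def2-SVP, in 27 pairs, stands at B3LYP-D3(BJ)/def2-SVP in 26, is turned round in none and is too close to call in 1; this pair is one of those counted. As for a further pair of this class, the gap at B3LYP/def2-SVP stands for the gap at B3LYP-D3(BJ)/def2-SVP, give or take 1.3 kcal/mol in eight cases of ten; against a gap's 0.7 kcal/mol, a barrier's own median move is 7.3 kcal/mol: twice as much or more; how true either level is lies outside these numbers. For this pair the gap's move is 0.8 kcal/mol: within the 1.3 kcal/mol that covers eight cases of ten; and the order stands: the lower barrier is the isobutyl member's at B3LYP/def2-SVP and at B3LYP-D3(BJ)/def2-SVP.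

How often such an estimate holds was counted on some computed cases of the class; for further cases it may hold less often.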